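`C/[C:5](C1OCCO1)=[S+:9]\[O-:3].[CH2:4]=[CH2:1]`

On C5, the carbon end of the sulfine, sit a methyl group and a dioxolanyl ring, attached through the ring carbon that lies between its two oxygens, while C4 and C1 of the alkene each bear two hydrogens and nothing else: `C/[C:5](C1OCCO1)=[S+:9]\[O-:3].[CH2:4]=[CH2:1]>>C[C@:5]1(C2OCCO2)[S:9][O:3][CH2:1][CH2:4]1`. The step drawn here, read from left to right, is a 1,3-dipolar cycloaddition of a sulfine (a thiocarbonyl oxide) to an alkene. The sulfine `C/[C:5](=[S+:9]\[O-:3])C1OCCO1` contains a chain of three atoms, C5, S9 and O3, with S9 in the middle. C5 is doubly bonded to S9, which carries a positive formal charge, and O3, singly bonded to S9, carries a negative formal charge. The dioxolanyl ring holds five atoms, two oxygens and three carbons, and none of its bonds changes in this step. The partner `[CH2:4]=[CH2:1]` is ethene, whose two carbons are joined by the C4-C1 double bond. Two bonds form: C5-C4 joins the carbon end of the sulfine to one alkene carbon, and O3-C1 joins the oxygen end to the other. C5-S9 drops to a single bond, and C4-C1 drops to a single bond. The product `C[C@@:5]1(C2OCCO2)[CH2:4][CH2:1][O:3][S:9]1` carries no formal charges. Its new saturated ring holds five atoms in the sequence C5, S9, O3, C1, C4. S9 now bears two single bonds, one to C5 and one to O3, and C1 and C4 are methylene groups. C5 bears four different groups, the methyl group, the dioxolanyl ring, S9 and C4, and is a stereocentre. The geometries come from B3LYP-D3(BJ)/def2-SVP; the barriers, electronic energies in the gas phase, count from the separated molecules. 23.2 kcal/mol at M06-2X/def2-TZVP, 23.6 kcal/mol at ωB97M-V/def2-TZVP: this step's barrier moves by +0.4 kcal/mol between the two. Its class, 423 steps computed alike, has a median of +0.3 kcal/mol for that change, with eight of ten from -0.3 kcal/mol to +0.8 kcal/mol: this step lies inside that span. The class's median move, +0.3 kcal/mol, is small: what counts on a next step of this class computed alike is the allowance: the barrier at M06-2X/def2-TZVP with the median added came within 0.6 kcal/mol of the barrier at ωB97M-V/def2-TZVP in eight of ten or more of these steps. Tried on this step: 23.5 kcal/mol expected, 23.6 kcal/mol found at ωB97M-V/def2-TZVP: off by 0.1 kcal/mol, inside the allowance.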